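I start from the drawing: `COC(=O)[C@:6]12C[C@@](C)(OC)[C@H:3]([CH:5]=[CH:1]1)[O:2][C:7]2=O>>COC(=O)[C:6]1=[CH:1][CH:5]=[CH:3][C@](C)(OC)C1.O=[C:7]=[O:2]`. The forecaster pictured a bridged bicyclic lactone losing its bridge.

I fix the atoms before anything else. Left side first. C6 is a bridgehead. It carries the ester group. It is bonded to C1, to a methylene carbon and to C7. C7 is the lactone carbonyl carbon, and its ring neighbour on the far side is O2. O2 is bonded to C3, the second bridgehead. C3 is bonded to C5, and C5 is double-bonded to C1. C3 also has a neighbour with a methyl and a methoxy group, and that carbon leads back through the methylene carbon to C6. So the carbon ring has six members, spanned by a bridge of two atoms.

Now the right side. The six-membered carbon ring remains, with two double bonds, and the ester group stays on C6. The bridge has left as carbon dioxide. I list the changes. C6-C7 breaks. C3-O2 breaks. C6-C1 rises to a double bond. C5-C3 rises to a double bond. C1-C5 drops to a single bond. O2-C7 gains double-bond character.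

As drawn, from left to right, this step is a retro-Diels-Alder loss of carbon dioxide from the bicyclic adduct of a 2-pyrone and an alkene.

Next comes the forecaster's path to a cost. The forecaster judged that the new diene would bring no special stabilization. It reasoned that the driving force would lie in freeing the bicyclic frame and in the release of carbon dioxide. It inferred a figure for the barrier from that.

Then the two breaking bonds. The forecaster expected them to break unevenly. It thought C3-O2 would be the weaker and more polarizable bond. Stretching that bond should build allylic character at C3. The alkene next to C3 should support this. O2 should gain carboxylate-like density on the departing fragment. The forecaster argued that C6-C7 would trail. Its heterolysis would put positive character on C7, and the forecaster judged that unfavourable. So the forecaster expected C3-O2 to be somewhat more broken than C6-C7 at the transition state. It guessed a length for each bond. It also expected a central geometry, between the bound lactone and the separated fragments.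

Now I go to the calculation, one bond at a time.

I start with the carbon-carbon bond. The reactant has a C6-C7 distance of 1.55 Å at the reactant end of the path. The optimised transition state has a C6-C7 distance of 1.88 Å at the transition state. The forecast of 2.30 Å for C6-C7 is 0.42 Å longer than the calculated value.

On to the carbon-oxygen bond. The reactant has a C3-O2 distance of 1.45 Å at the reactant end of the path. The transition state has a C3-O2 distance of 2.09 Å at the transition state. The forecast of 2.15 Å for C3-O2 is 0.06 Å longer than the calculated value and counts as a hit.

Lengths are my first measure. Bond orders are my second. By bond order is meant the Wiberg bond order in the IAO basis, by charge the IAO charge, at B3LYP-D3(BJ)/def2-SVP. The bond order of C6-C7 at the transition state, 0.51, is larger than that of C3-O2, 0.30.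

I move to the ring. It carries a bond order of 1.25 for C6-C1 at the transition state and a bond order of 1.40 for C5-C3. Between them sits a bond order of 1.47 for C1-C5. The departing bridge has a bond order of 1.53 for O2-C7.

How far has each breaking bond come? C6-C7 has covered 44% of the way to its product bond order. Its partner is next: C3-O2 has covered 67% of the way to its product bond order. The two breaking bonds have made 55% of their change in bond order on average. At the transition state, C6-C7 is less advanced than C3-O2. The two bonds also have a synchronicity of 0.79 at the transition state.

And the overall look of the saddle point? The blind forecast that the transition state would be central holds: this is a central transition state. Along the path the bonds change in one stage.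

Energy is the one thing I have left. Unless something else is named, an energy here is an electronic energy at ωB97M-V/def2-TZVP on geometries from B3LYP-D3(BJ)/def2-SVP in the gas phase, and a barrier is counted from the reactant at its lowest located minimum.

I take the two ends of the step first. In the calculation the step has a reaction energy in electronic energy between the separate, relaxed molecules of the two sides at ωB97M-V/def2-TZVP//B3LYP-D3(BJ)/def2-SVP in the gas phase that comes to -7.8 kcal/mol.

Now the climb to the saddle point. The calculation gives the step a barrier in electronic energy above the reactant at its lowest located minimum at ωB97M-V/def2-TZVP//B3LYP-D3(BJ)/def2-SVP in the gas phase that comes to 37.6 kcal/mol. The blind forecast of 32.0 kcal/mol for the barrier in electronic energy above the reactant at its lowest located minimum at ωB97M-V/def2-TZVP//B3LYP-D3(BJ)/def2-SVP in the gas phase lies 5.6 kcal/mol under the calculated value.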